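I start with what is drawn. One molecule is `C=C[C:4]#[N+:5][O-:9]`. C4 carries a vinyl group and is joined to N5, which bears the positive formal charge. O9 sits on N5 with the negative formal charge. The other molecule is `O=C1C=CC(=O)[C:6](Cl)=[CH:3]1`, a six-membered ring with two carbonyl groups. C6 carries the chlorine and lies next to one carbonyl carbon. C3 carries a hydrogen and lies next to the other carbonyl carbon.

Now I connect them. C4-C3 forms. O9-C6 forms. C3-C6 drops to a single bond, and C4-N5 drops to a double bond. The outcome is `C=CC1=NO[C@]2(Cl)C(=O)C=CC(=O)[C@H]12`, with a new five-membered ring fused to the six-membered one.

How high is the climb? The forecaster reasoned that the filled orbital of the three-atom partner would pair with the empty orbital of the ring's double bond. It reasoned that this pairing should keep the climb low for a cycloaddition. The vinyl group was expected to change the climb only slightly. The chlorine and the neighbouring carbonyl at C6 should add a little to the cost, in the forecaster's view. It thought that bending C3 and C6 out of the conjugated framework would cost something too.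

How much energy comes out? The forecaster reasoned that trading two pi bonds for two sigma bonds should release a lot. It expected the product to pay some of that back for the lost cross-conjugation, for the quaternary carbon with chlorine, and for the ring fusion.

I need a convention before any energy: barriers are counted from the separated molecules; unless something else is named they are given in electronic energy, in the gas phase, at ωB97M-V/def2-TZVP//B3LYP-D3(BJ)/def2-SVP. For this saddle point the calculation finds a barrier of 9.7 kcal/mol in electronic energy above the separated molecules at ωB97M-V/def2-TZVP//B3LYP-D3(BJ)/def2-SVP in the gas phase. On the height of the climb, the blind forecast of 12.0 kcal/mol for the barrier in electronic energy above the separated molecules at ωB97M-V/def2-TZVP//B3LYP-D3(BJ)/def2-SVP in the gas phase came out 2.3 kcal/mol too high. The step ends with a -44.0 kcal/mol reaction energy in electronic energy between the separate, relaxed molecules of the two sides at ωB97M-V/def2-TZVP//B3LYP-D3(BJ)/def2-SVP in the gas phase. The blind forecast of -34.0 kcal/mol for the reaction energy in electronic energy between the separate, relaxed molecules of the two sides at ωB97M-V/def2-TZVP//B3LYP-D3(BJ)/def2-SVP in the gas phase came out 10.0 kcal/mol too high.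

The same saddle point carries other numbers. I change the level: keeping the structures of the saddle point and of the minima on both sides as B3LYP-D3(BJ)/def2-SVP gave them, the barrier in electronic energy above the separated molecules in the gas phase is 4.9 kcal/mol at B3LYP-D3(BJ)/def2-SVP, 8.8 kcal/mol at M06-2X/6-31G(d), 10.4 kcal/mol at ωB97X-D/6-311+G(d,p), 8.8 kcal/mol at ωB97X-D/def2-SVP and 9.7 kcal/mol at ωB97M-V/def2-TZVP. As a shift, set against B3LYP-D3(BJ)/def2-SVP, ωB97X-D/6-311+G(d,p)//B3LYP-D3(BJ)/def2-SVP raises the barrier, counted from the separated molecules, by 5.6 kcal/mol, both in electronic energy in the gas phase. Next, set against B3LYP-D3(BJ)/def2-SVP, M06-2X/6-31G(d)//B3LYP-D3(BJ)/def2-SVP raises the barrier, counted from the separated molecules, by 4.0 kcal/mol, both in electronic energy in the gas phase. Likewise, set against B3LYP-D3(BJ)/def2-SVP, ωB97X-D/def2-SVP//B3LYP-D3(BJ)/def2-SVP raises the barrier, counted from the separated molecules, by 4.0 kcal/mol, both in electronic energy in the gas phase.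

I finish with the medium. For acetonitrile, going from the gas phase to the SMD (solvation model based on density) continuum model of acetonitrile at B3LYP-D3(BJ)/def2-SVP, in electronic energy, raises the barrier, counted from the separated molecules, by 1.9 kcal/mol. For toluene, going from the gas phase to the SMD (solvation model based on density) continuum model of toluene at B3LYP-D3(BJ)/def2-SVP, in electronic energy, raises the barrier, counted from the separated molecules, by 2.2 kcal/mol.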